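The reactant `Cc1cc(C2CCCC2)c[n:4][c:9]1[N:1]=[N+:6]=[N-:8]` is built on a six-membered ring with one nitrogen, N4. Next to N4 stands C9, and C9 carries the azide group through N1: a chain of three nitrogens, N1, N6 and N8, with a formal plus charge on N6 and a formal minus charge on N8. The other ring neighbour of C9 carries a methyl group. The ring carbon across from C9 carries a cyclopentyl group. N4 itself carries no substituent, and its other neighbour is a ring carbon with one hydrogen. Along the chain, N8 is three bonds from C9 and four from N4, and N4 and N8 share no bond in the reactant.

Drawn with its labels, the step is `Cc1cc(C2CCCC2)c[n:4][c:9]1[N:1]=[N+:6]=[N-:8]>>Cc1cc(C2CCCC2)c[n:4]2[c:9]1[n:1][n:6][n:8]2`. The step drawn here, read from left to right, is an azide-tetrazole ring closure.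

The new bond is N4-N8, and N8 ends up bonded to N4 and N6. The product as drawn has a five-membered ring beside the six-membered one, and it shows no formal charges. C9-N1 and N6-N8 lie in the new ring. Three things stay open: how high the path climbs, where its transition state lies, and how N4-N8 stands on either side of it.

The level is B3LYP-D3(BJ)/def2-SVP in the gas phase, the energies are given in electronic energy and a barrier is counted from the minimum at the reactant end of the path, unless something else is named, and the charges are IAO charges and the bond orders are of Wiberg's kind, in the IAO basis.

How far apart do N4 and N8 stand at the first point to look at? The point at 26% of the stretch of the path in which the bonds change has an electronic energy at B3LYP-D3(BJ)/def2-SVP in the gas phase of 18.3 kcal/mol above the minimum at the reactant end of the path, with 2.21 Å for N4-N8 (bond order 0.23).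

How high is the top of the path? The calculation gives a barrier of 19.8 kcal/mol in electronic energy above the minimum at the reactant end of the path at B3LYP-D3(BJ)/def2-SVP in the gas phase. Beside it stands a barrier of 19.5 kcal/mol in electronic energy above the minimum at the reactant end of the path at ωB97M-V/def2-TZVP//B3LYP-D3(BJ)/def2-SVP in the gas phase. The path runs in one stage.

Where does the transition state lie? 46% of the stretch of the path in which the bonds change lies before the transition state.

How much of its change in bond order has N4-N8 made at that transition state? At the transition state the forming bond stands at 36% of its change in bond order; under 40% counts as early and over 60% as late, so it is early; the per cent of the stretch measures something else, the place on the way.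

Where on the path does the change in N4-N8 reach its midpoint? N4-N8 is half changed at 60% of the stretch of the path in which the bonds change.

What length does N4-N8 have on the far side of the top? The point at 97% of the stretch of the path in which the bonds change has an electronic energy at B3LYP-D3(BJ)/def2-SVP in the gas phase of 4.9 kcal/mol above the minimum at the reactant end of the path, with 1.44 Å for N4-N8 (bond order 1.10). At 97% of that stretch the path is not yet at its end: the energy there lies 5.6 kcal/mol above the minimum at the product end of the path. The step as a whole carries a -0.7 kcal/mol reaction energy in electronic energy between the minima at the two ends of the path at B3LYP-D3(BJ)/def2-SVP in the gas phase.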